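As drawn, the step is `COC[NH2+:7][BH3-:9].C/[N:5]=[CH:3]/c1ccoc1>>COC[NH:7][BH2:9].C[NH:5][CH2:3]c1ccoc1`. As drawn, from left to right, this step is a transfer of two hydrogens from an amine borane to an imine. In the amine borane, a methoxymethyl group and two hydrogens, H7 among them, stand on N7, which bears a formal positive charge. The neighbouring B9 carries three hydrogens, H9 among them, and a formal negative charge. In the imine, a methyl group stands on N5, and C3 carries one hydrogen and a furan ring, attached through a ring carbon that is one atom removed from the ring oxygen. Two bonds break, H7-N7 and B9-H9, and two form, H7-N5 and H9-C3, while C3-N5 drops to a single bond. In the products, N5 is the nitrogen of a secondary amine and bears the former H7, and C3 is a methylene carbon that bears the former H9 beside its original hydrogen. N7 now carries one hydrogen and B9 two, and neither atom has a formal charge. Geometries from B3LYP-D3(BJ)/def2-SVP; on them electronic energies in the gas phase, barriers from the separated molecules. This step's barrier is 16.9 kcal/mol at B3LYP/def2-SVP and 8.0 kcal/mol at B3LYP-D3(BJ)/def2-SVP: it moves by -8.9 kcal/mol. That move has a median of -7.3 kcal/mol in its class (122 steps computed alike) and runs from -8.3 kcal/mol to -5.9 kcal/mol in eight of ten: this step lies under the lower end of that span. Take the barrier at B3LYP/def2-SVP of a next step computed alike and add the median of its class; the barrier at B3LYP-D3(BJ)/def2-SVP should lie within 1.4 kcal/mol of that: the sum lay that near in eight of ten or more of the steps counted. Before anything is added, this step's two barriers stand 8.9 kcal/mol apart; counting the median in, the sum is 9.6 kcal/mol, the distance 1.6 kcal/mol: outside the allowance. This step does not belong to the 122 steps counted. With the geometries unchanged, a better level, ωB97M-V/def2-TZVP, gives this step a barrier of 15.4 kcal/mol.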